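The ring of reacting atoms at the saddle point of `C/[N+:7]([O-:6])=[CH:8]/c1cccc(Cl)c1.COC[C:9]#[CH:3]>>COC[C:9]1=[CH:3][O:6][N:7](C)[C@@H:8]1c1cccc(Cl)c1` has five atoms: O6, N7, C8, C9 and C3. As drawn, from left to right, this step is a 1,3-dipolar cycloaddition of a nitrone to an alkyne.

The structures show what has to change. In the nitrone, N7 carries a methyl group, a formal positive charge and O6, which bears a formal negative charge, while C8 carries the chlorinated phenyl ring. In the alkyne, C3 is the terminal carbon and C9 bears the methoxymethyl group. Two bonds form, C8-C9 and O6-C3. C8-N7 drops to a single bond, and the triple bond C9-C3 becomes a double bond. The product as drawn is a five-membered ring with O6 and N7 side by side.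

The saddle point and the minima on both sides were optimised at B3LYP-D3(BJ)/def2-SVP in gas phase, and every other level discussed here is a single point on those geometries. How high is the barrier at the geometry's own level? What does each other level give for this one saddle point, and what for the energy of the whole step? How far does each barrier lie from the first? Energies are given in electronic energy at B3LYP-D3(BJ)/def2-SVP in the gas phase and a barrier is counted from the separated molecules, unless something else is named.

The calculation gives a barrier of 9.8 kcal/mol at B3LYP-D3(BJ)/def2-SVP in the gas phase, in electronic energy, above the separated molecules. A change of basis set alone yields a barrier of 14.8 kcal/mol at B3LYP-D3(BJ)/def2-TZVP//B3LYP-D3(BJ)/def2-SVP in the gas phase, in electronic energy, above the separated molecules. A change of functional at the original basis set brings a barrier of 8.4 kcal/mol at PBE0-D3(BJ)/def2-SVP//B3LYP-D3(BJ)/def2-SVP in the gas phase, in electronic energy, above the separated molecules. Two levels remain, each with another functional and another basis set. Next comes a barrier of 14.1 kcal/mol at M06-2X/6-311+G(d,p)//B3LYP-D3(BJ)/def2-SVP in the gas phase, in electronic energy, above the separated molecules. Last stands a barrier of 14.1 kcal/mol at ωB97M-V/def2-TZVP//B3LYP-D3(BJ)/def2-SVP in the gas phase, in electronic energy, above the separated molecules.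

Now the energy of the whole step, from the two separate molecules to the closed ring. The geometry's own level returns a reaction energy of -47.9 kcal/mol at B3LYP-D3(BJ)/def2-SVP in the gas phase, in electronic energy, between the separate, relaxed molecules of the two sides. The change of basis set yields a reaction energy of -39.5 kcal/mol at B3LYP-D3(BJ)/def2-TZVP//B3LYP-D3(BJ)/def2-SVP in the gas phase, in electronic energy, between the separate, relaxed molecules of the two sides. The change of functional brings a reaction energy of -55.3 kcal/mol at PBE0-D3(BJ)/def2-SVP//B3LYP-D3(BJ)/def2-SVP in the gas phase, in electronic energy, between the separate, relaxed molecules of the two sides. Next comes a reaction energy of -47.2 kcal/mol at M06-2X/6-311+G(d,p)//B3LYP-D3(BJ)/def2-SVP in the gas phase, in electronic energy, between the separate, relaxed molecules of the two sides. Last stands a reaction energy of -48.9 kcal/mol at ωB97M-V/def2-TZVP//B3LYP-D3(BJ)/def2-SVP in the gas phase, in electronic energy, between the separate, relaxed molecules of the two sides.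

The barriers can now be set against the geometry's own level, one single point at a time. For the change of basis set, with B3LYP-D3(BJ)/def2-SVP as the reference, B3LYP-D3(BJ)/def2-TZVP//B3LYP-D3(BJ)/def2-SVP gives a barrier, counted from the separated molecules, that is 5.0 kcal/mol higher, in electronic energy in the gas phase. For the change of functional, with B3LYP-D3(BJ)/def2-SVP as the reference, PBE0-D3(BJ)/def2-SVP//B3LYP-D3(BJ)/def2-SVP gives a barrier, counted from the separated molecules, that is 1.4 kcal/mol lower, in electronic energy in the gas phase. Then, with B3LYP-D3(BJ)/def2-SVP as the reference, M06-2X/6-311+G(d,p)//B3LYP-D3(BJ)/def2-SVP gives a barrier, counted from the separated molecules, that is 4.3 kcal/mol higher, in electronic energy in the gas phase. Finally, with B3LYP-D3(BJ)/def2-SVP as the reference, ωB97M-V/def2-TZVP//B3LYP-D3(BJ)/def2-SVP gives a barrier, counted from the separated molecules, that is 4.3 kcal/mol higher, in electronic energy in the gas phase.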